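Let us put the step on the board and read it slowly: `CC[n:2]1[n:6][c:9](COC)[o:1][c:3]1=O>>CC[N-:2][N+:6]#[C:9]COC.O=[C:3]=[O:1]`. As drawn, from left to right, this step is a loss of carbon dioxide from a 1,3,4-oxadiazol-2(3H)-one to a nitrile imine.

On seeing these structures the forecaster thought that the carbonyl carbon C3 would leave with both oxygens as carbon dioxide. The forecaster pictured the remaining atoms N2, N6 and C9 collapsing into a dipole.

We can check the drawing against that thought. The drawn ring has five atoms. The ethyl group stands on N2, the methoxymethyl group stands on C9, and C3 carries the carbonyl oxygen. Two bonds break, C9-O1 and N2-C3.

Now we follow the forecaster to a barrier. The forecaster argued that carbon dioxide would be a very stable fragment, but that the nitrile imine would be a high-energy, charge-separated partner. It reasoned that the step as a whole would cost energy on the electronic surface. The forecaster expected a further cost from losing the delocalisation of the ring before the triple bond between N6 and C9 was complete. From these costs the forecaster inferred a figure for the barrier.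

Next we follow it to the saddle point itself. The forecaster reasoned that oxygen would depart readily from a carbon on its way to that triple bond, and it guessed a stretched length for C9-O1 on those grounds. It expected N2-C3 to lag somewhat, and it guessed a separate length for that bond. The forecaster argued that the cost of the step would pull the saddle point toward the products, though it thought the triple bond would still be unfinished there. The forecaster judged that both bonds would have come about equally far, and it concluded that the transition state would be central.

We turn now to the calculation, where energies are given in electronic energy at ωB97M-V/def2-TZVP//B3LYP-D3(BJ)/def2-SVP in the gas phase and a barrier is counted from the reactant at its lowest located minimum, unless something else is named. Comparing the two ends of the step, we have a reaction energy of 50.2 kcal/mol at ωB97M-V/def2-TZVP//B3LYP-D3(BJ)/def2-SVP in the gas phase, in electronic energy, between the separate, relaxed molecules of the two sides. The saddle point on the way there stands at a 58.9 kcal/mol barrier at ωB97M-V/def2-TZVP//B3LYP-D3(BJ)/def2-SVP in the gas phase, in electronic energy, above the reactant at its lowest located minimum. The blind forecast of 40.0 kcal/mol for the barrier in electronic energy above the reactant at its lowest located minimum at ωB97M-V/def2-TZVP//B3LYP-D3(BJ)/def2-SVP in the gas phase lies 18.9 kcal/mol under the calculated value.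

Let us take the geometry one bond at a time, beginning with the carbon-oxygen bond in the ring. The optimised structures give C9-O1 at 1.36 Å at the reactant end of the path and C9-O1 at 2.48 Å at the transition state. The forecast of 1.92 Å for C9-O1 is 0.56 Å shorter than the calculated value.

The nitrogen-carbon bond is the other one to look at. Here we find N2-C3 at 1.37 Å at the reactant end of the path and N2-C3 at 1.66 Å at the transition state. The forecast of 1.80 Å for N2-C3 is 0.14 Å longer than the calculated value and counts as a hit.

Lengths alone leave us wanting a measure of how far each bond has travelled, and for that bond orders are Wiberg bond orders in the IAO basis and charges are IAO charges, at B3LYP-D3(BJ)/def2-SVP. The two breaking bonds show a C9-O1 bond order of 0.11 at the transition state and an N2-C3 bond order of 0.62. Among the bonds that remain we find a C9-N6 bond order of 2.21, a C3-O1 bond order of 1.58 and an N6-N2 bond order of 1.32. On the ring oxygen we can compare O1 with a charge of -0.31 e at the reactant end of the path with O1 with a charge of -0.53 e at the transition state.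

We write the progress of each breaking bond next to its label. C9-O1 stands at 90% of its change in bond order, and N2-C3 stands at 48% of its change in bond order. Against the forecaster's guess that both bonds would have come about equally far, C9-O1 has come much further than N2-C3. The two breaking bonds have made 69% of their change in bond order on average. The blind forecast that the transition state would be central does not hold: the transition state is late.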